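Student: How high is the barrier for the ring contraction of `[H]/N=c1/oc(O)c(N)n1C` to `[H]/N=C1/O[C@]1(O)/C(N)=N/C`, and what does the transition state look like?

Tutor: Let us begin with what a forecaster could see and what stayed hidden. A forecaster was shown the two structures, the list of changing bonds and the kind of calculation. It saw no number at all. Here is the reaction with its labels: `[H]/N=[c:1]1/o[c:2](O)[c:8](N)[n:9]1C>>[H]/N=[C:1]1/O[C@:2]1(O)/[C:8](N)=[N:9]/C`.

The drawn structures say this much. In the reactant C1 sits in a five-membered ring, bonded to the ring oxygen and to N9, and it carries an exocyclic imino group. In the product C1, the oxygen and C2 make a three-membered ring. C8 and N9 stand outside that ring in a side chain. Between the two pictures C2-C1 forms and N9-C1 breaks. N9-C8 rises to a double bond, and C2-C8 drops to a single bond. The four reacting atoms C1, C2, C8 and N9 form a ring of four at the transition state.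

Now the reasoning of the forecaster. The forecaster reasoned that the flat ring of the reactant would give up all of its delocalisation. It thought that the small ring of the product would be costly to build. The forecaster pictured the step as a shift of C1 over the three-atom unit of C2, C8 and N9, and it judged that such a shift should be disfavoured by symmetry. The forecaster concluded that no substituent would rescue the step, so that the barrier should be very costly. The forecaster assumed that the product would lie high above the reactant, and it inferred that the transition state should look like the product. It reasoned that C1 would have to come close to C2 before the new bonding could pay for the old bond. The forecaster expected N9-C1 to be stretched well beyond a normal bond length there.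

Next, what the calculation is.

The energies are electronic energies at B3LYP-D3/TZVP in the gas phase, each side as the set optimised it: the energies and the saddle point come from the RGD1 data set, which assigned the saddle point to this reaction with a trained classifier and reports no path followed from it at a DFT level. Ours are the bond orders (Wiberg, IAO basis) and the IAO charges, at B3LYP-D3(BJ)/def2-SVP on the set's geometries.

At the saddle point the calculation gives lengths of 1.82 Å for C2-C1 and 1.97 Å for N9-C1 at the transition state. The bond orders that belong to these two contacts are a C2-C1 bond order of 0.40 and an N9-C1 bond order of 0.42. The other two sides of the four-atom ring show an N9-C8 bond order of 1.42 and a C2-C8 bond order of 1.18. On how far each bond has come: C2-C1 has made 44% of its change in bond order, and N9-C1 has made 63% of its change in bond order. On the pair as a whole: on average the two forming and breaking bonds stand at 54% of their change in bond order.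

Now your question about the height. The calculation gives a barrier above the reactant that comes to 67.4 kcal/mol. Between the two sides it gives a 14.3 kcal/mol reaction energy. For the way back it gives a reverse barrier above the product that comes to 53.1 kcal/mol.

That leaves the verdicts, item by item. On the forming bond: the blind forecast of 2.00 Å for C2-C1 at the transition state is 0.18 Å longer than the calculated value. On the breaking bond: the forecast of 2.15 Å for N9-C1 is 0.18 Å longer than the calculated value. On the place of the saddle point between the two sides: the blind forecast that the transition state would be late does not hold: this is a central transition state. On the height: the blind forecast of 58.0 kcal/mol for the barrier lies 9.4 kcal/mol under the calculated value.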